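`CC[N-:3]/[N+:7](C)=[N:5]/C.Cl[C:4]#[CH:8]>>CC[N:3]1[N:7](C)[N:5](C)[CH:8]=[C:4]1Cl`

`CC[N-:3]/[N+:7](C)=[N:5]/C.C[C:4]#[CH:8]>>CC[N:3]1[N:7](C)[N:5](C)[CH:8]=[C:4]1C`

One class holds both reactions shown: taken from left to right as drawn, either one is a 1,3-dipolar cycloaddition of an azimine to an alkyne.

One group is all that separates the two drawings: the chloro member has a chlorine atom on C4, and the methyl member has a methyl group there. On the left-hand side of each reaction stand two molecules. One is the azimine, a chain of three nitrogens, N3, N7 and N5, with an ethyl group on N3 and a methyl group on each of N7 and N5; N3 carries a formal negative charge and N7 a formal positive one. The other is a terminal alkyne, with C4 triple-bonded to C8 and a hydrogen on C8. On the right-hand side stands one molecule, a ring of five atoms: N3, N7, N5, C8 and C4. For both members the right-hand side has two bonds that the left-hand side lacks, N5-C8 and N3-C4. No bond is gone outright. N5-N7, double on the left, is a single bond on the right; C8-C4, triple on the left, is a double bond on the right; and the formal charges on N3 and N7 are gone. The changed group sits directly on C4 on both sides: on the left on an alkyne carbon, on the right on a ring carbon that carries the new N3-C4 bond.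

The structures of reactants and products were optimised once, in the gas phase, and both media use them; a reaction energy is, for both members, the difference between the separate, relaxed molecules of the two sides, left-hand side subtracted from right-hand side; reaction energies are ranked with their signs, the more negative being the lower, and not ranked at 1.0 kcal/mol or less apart; what is compared throughout is the electronic reaction energy at B3LYP-D3(BJ)/def2-SVP.

The chloro member's reaction energy in the gas phase amounts to -60.5 kcal/mol, the methyl member's to -53.5 kcal/mol; the chloro member's reaction energy is the lower of the two, by 7.0 kcal/mol.

Taken in a conductor-like polarizable continuum model of toluene, the reaction energy is -57.9 kcal/mol in the chloro member's case and -50.4 kcal/mol in the methyl member's: the chloro member is lower in reaction energy by 7.5 kcal/mol.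

On paper, the methyl member's reaction forwards and the chloro member's backwards add up to an exchange, whose energy is the methyl member's reaction energy less the chloro member's.

Putting the conductor-like model of toluene in place of the gas phase shifts the chloro member's reaction energy by +2.6 kcal/mol and the methyl member's by +3.1 kcal/mol; the difference was +7.0 kcal/mol and becomes +7.5 kcal/mol: a change of 0.5 kcal/mol.

Within the class (570 counted pairs from 377 reactions), the median sizes are 3.7 kcal/mol for the shift of a reaction energy and 0.8 kcal/mol for the change of a difference; in eight pairs out of ten the change stays at 1.7 kcal/mol or less; of 447 pairs with a lower member in the gas phase, that member is still the lower in the conductor-like model of toluene in 423, the other one in none, and the call is too close in 24; this pair was itself counted.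

For a pair of the class that was not counted, the difference in the conductor-like model of toluene can be put equal to the one in the gas phase, a rule that is off by 1.7 kcal/mol or less eight times out of ten; in 423 of the 447 ranked pairs the lower member stays the same; one reaction energy alone shifts by 3.7 kcal/mol in the median, at least double the 0.8 kcal/mol of a difference; the accuracy of the continuum model is not what these counts test.

This pair: a change of 0.5 kcal/mol in the difference, within the 1.7 kcal/mol that covers eight pairs in ten; the chloro member stays the lower member, in the gas phase and in the conductor-like model of toluene.

How often such an estimate holds was counted on some computed cases of the class; for further cases it may hold less often.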